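How high is the barrier for this ring closure? I want the atoms straight first, so I turn to the drawing.

`[Au+:4]<-1(<-[C:3](c2cc(-c3cccc(F)c3)cc(c2[NH2:6])NC(C2CCOCC2)=[O:7])#[C:2]1C)<-[P:1](C(C)(C)C)(C(C)(C)C)C>>[Au:4]([C:3]1c2c([NH2+:6][C:2]=1C)c(NC(=[O:7])C1CCOCC1)cc(-c1cccc(c1)F)c2)<-[P:1](C(C)(C)C)(C(C)(C)C)C`

Gold sits side-on on the alkyne C3-C2. At the start Au4 carries di-tert-butylmethylphosphine. C2 carries a methyl group. C3 sits on a benzene ring, and the next ring carbon carries N6, an amine with H6 on it. The ring carbon after that carries the nitrogen of an amide. O7 is the amide oxygen, and a tetrahydropyranyl group sits on the amide carbon. A fluorophenyl group sits further round the benzene ring. In the end form a new ring holds C3, C2, N6 and the benzene carbons that carry C3 and N6. There N6 carries H6 and the positive charge. C3 carries the gold. C2 keeps its methyl group.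

The step is the closure of a five-membered ring by a neighbouring heteroatom on a gold-bound alkyne. As the drawing has it, C2-N6 forms, and Au4-C2 breaks. This is a single step of the cycle, from a complex treated as formed. The system is a singly charged cation, taken without a counterion. The source of structures and energies is OrbMol v2, a neural network potential. I start with the forecast.

The forecaster had the structures, the type of step, the method and a remark on the start, and no number. The forecaster pictured the cationic gold holding the alkyne side-on, with the electron-rich phosphine damping its activation while its bulk stayed clear of the closing edge. It took the methyl on C2 to steady positive charge there, sliding the metal toward C3 and making C2 the electrophilic end. It judged N6 a weak nucleophile, its lone pair partly shared with the ring and further drained by the neighbouring amide. It counted on O7 to accept a hydrogen bond from H6, a real help in the gas phase, where the growing charge had no other support. It found the closure geometrically strained across the rigid aryl-alkyne frame, and settled on a moderate barrier. It weighed the new carbon-nitrogen and gold-vinyl bonds against a localised ammonium without proton loss, and called the step only moderately downhill. It placed the saddle point somewhat early, with the metal sliding onto C3.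

Now I open the calculation. OrbMol v2 aims to copy ωB97M-V/def2-TZVPD; a small network trained at this level on like steps corrected its electronic energies. I take the energies first. Gas-phase electronic energy is meant, counted from the starting form. The step takes a climb of 12.4 kcal/mol to the saddle point. The barrier comes from one initial conformer. The second minimum sits 14.5 kcal/mol below the first. Zero-point energy is left out of the electronic energies. I hold both energies against the forecast. On the barrier the forecaster gave 13.0 kcal/mol, which is 0.6 kcal/mol too high. For the end minus the start the forecast came to -7.0 kcal/mol, 7.5 kcal/mol too high.

I do the same with the geometry. At the saddle point C2-N6 is 2.39 Å, in the product form 1.50 Å. On C2-N6 at the saddle the forecaster offered 2.03 Å, which is 0.36 Å too short. At the transition state Au4-C2 measures 2.69 Å; it is 2.31 Å in the reactant form and 3.07 Å in the product form. For Au4-C2 in the transition state the guess was 2.75 Å, 0.06 Å too long. The rest of the frame comes next. Au4-C3 goes from 2.31 Å in the reactant form to 2.11 Å in the transition state and to 2.06 Å in the product form. C3-C2 is 1.23 Å in the reactant form, 1.25 Å in the transition state and 1.34 Å in the product form. The angle Au4-C3-C2 is 75° in the reactant form, 103° in the transition structure and 128° in the product form. The angle P1-Au4-C3 is 172° in the transition structure and 178° in the product form. Last I turn to the amide. In the reactant form the distance H6···O7 is 1.9 Å, at the transition state 1.9 Å, in the product form 1.7 Å.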